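What the forecaster could see was the pair of structures, the bonds that change, the level and the medium; it could see no number of the calculation. The step as drawn is `Clc1ccc(/[CH:3]=[S+:2]/[O-:1])cc1.CS[C:8]#[C:9]C>>CS[C:8]1=[C:9](C)[O:1][S:2][C@@H:3]1c1ccc(Cl)cc1`. As drawn, from left to right, this step is a 1,3-dipolar cycloaddition of a sulfine (a thiocarbonyl oxide) to an alkyne. Partner A is `[O-:1]/[S+:2]=[CH:3]/c1ccc(Cl)cc1`, which bears O1, S2 and C3, and partner B is `C[C:9]#[C:8]SC`, which bears C8 and C9.

In partner A, C3 carries the chlorophenyl ring and a hydrogen and is doubly bonded to S2, and S2 carries O1. The drawing places a positive formal charge on S2 and a negative one on O1. In partner B, C8 carries the methylthio group, C9 carries a methyl group, and a triple bond joins the two. On the right of the arrow, C3-C8 and O1-C9 are new bonds, and they close a five-membered ring of O1, S2, C3, C8 and C9. C3-S2 drops to a single bond, and C8-C9 is drawn as a double bond in the ring.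

From these structures the forecaster reasoned that the methylthio group would polarize the triple bond, leaving positive character on C8 and electron density on C9. It reasoned that O1 would be the nucleophilic end of partner A and C3 the electrophilic end. The forecaster mistook C3 for the more accessible end, which is in fact the unsubstituted O1, and judged that C3 should interact the more strongly. Carbon-carbon bond formation was thought to be the more developed of the two. On this reasoning C3-C8 should stand clearly shorter than O1-C9 at the saddle point.

For the barrier, the forecaster reasoned that an alkyne would be a poorer partner than an alkene. It reasoned that the aryl sulfine would lose some delocalization as C3 pyramidalized, and that the three-atom unit would have to bend. The forecaster concluded that each of these would add to the cost of reaching the saddle point. For the look of that point, the forecaster reasoned that both new bonds should still exceed their final lengths and that the alkyne should be only partly bent. It concluded that the saddle point should be central, neither early nor late.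

Now the geometry of the saddle point. The optimised structure has C3-C8 at 2.26 Å at the transition state, against C3-C8 at 1.52 Å at the product end of the path. The blind forecast of 2.15 Å for C3-C8 at the transition state was 0.11 Å too short, which counts as a hit. The second new bond appears with O1-C9 at 2.13 Å, against O1-C9 at 1.36 Å at the product end of the path. The blind forecast of 2.45 Å for O1-C9 at the transition state was 0.32 Å too long. The guess that C3-C8 would stand clearly shorter than O1-C9 does not hold: O1-C9 is the shorter at the saddle point.

Bond orders and charges give a further view of the same structure. The charges are IAO charges and the bond orders are of Wiberg's kind, in the IAO basis, at B3LYP-D3(BJ)/def2-SVP. The forming bonds show C3-C8 with a bond order of 0.31 at the transition state and O1-C9 with a bond order of 0.29. Beside them stand C3-S2 with a bond order of 1.30, C8-C9 with a bond order of 2.34 and O1-S2 with a bond order of 1.14. Partner A has taken up 0.03 e of charge at the transition state, and partner B has given up 0.03 e of charge at the transition state. C3-C8 stands at 31% of its change in bond order at the transition state, and O1-C9 stands at 27% of its change in bond order. The two forming bonds have made 29% of their change in bond order on average. C3-C8 and O1-C9 are about equally far along at the transition state. The blind forecast that the transition state would be central does not hold: the saddle point is early. The path has a single stage.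

The energies come next. What follows is electronic energy at ωB97M-V/def2-TZVP on geometries from B3LYP-D3(BJ)/def2-SVP in the gas phase wherever nothing else is named, with each barrier counted from the separated molecules. The electronic distortion energy of partner A at B3LYP-D3(BJ)/def2-SVP in the gas phase, 9.5 kcal/mol, is smaller than that of partner B, 11.5 kcal/mol. Between the partners the calculation has an electronic interaction energy of -14.1 kcal/mol between the two distorted partners at the transition state at B3LYP-D3(BJ)/def2-SVP in the gas phase. The step as a whole carries a reaction energy of -55.4 kcal/mol in electronic energy between the separate, relaxed molecules of the two sides at ωB97M-V/def2-TZVP//B3LYP-D3(BJ)/def2-SVP in the gas phase. The climb to the saddle point appears as a barrier in electronic energy above the separated molecules at B3LYP-D3(BJ)/def2-SVP in the gas phase that comes to 7.0 kcal/mol. The second figure for that climb is a barrier in electronic energy above the separated molecules at ωB97M-V/def2-TZVP//B3LYP-D3(BJ)/def2-SVP in the gas phase that comes to 16.4 kcal/mol. The blind forecast of 23.0 kcal/mol for the barrier in electronic energy above the separated molecules at ωB97M-V/def2-TZVP//B3LYP-D3(BJ)/def2-SVP in the gas phase was 6.6 kcal/mol too high.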